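`COC(=O)[CH:5]=[N+:7]=[N-:9].C[C:6]#[CH:3]>>COC(=O)[C@H:5]1[N:7]=[N:9][C:6](C)=[CH:3]1`

`CC(C)(C)[CH:5]=[N+:7]=[N-:9].C[C:6]#[CH:3]>>CC(C)(C)[C@@H:5]1[N:7]=[N:9][C:6](C)=[CH:3]1`

One class holds both reactions shown: taken from left to right as drawn, either one is a 1,3-dipolar cycloaddition of a diazo compound to an alkyne.

The methoxycarbonyl member and the tert-butyl member, drawn in that order, start from the same alkyne, and the reacting atoms carry the same labels in both. On the left-hand side of each stand two separate molecules. One is that alkyne, with a triple bond C3-C6, a methyl group on C6 and a hydrogen on C3. The other is the diazo compound, a chain of C5, N7 and N9, with a plus charge drawn on N7 and a minus charge on N9. On the right-hand side of each stands one molecule, a five-membered ring that runs C5, N7, N9, C6, C3 and back to C5, with no formal charges drawn. Two bonds are new on that side: C5-C3 forms and N9-C6 forms. C5-N7 drops to a single bond, and C3-C6 drops to a double bond. The one group that is changed is methoxycarbonyl in one member and tert-butyl in the other. On both sides it is bonded directly to C5, an atom whose bonds change: on the left-hand side the end carbon of the diazo chain, on the right-hand side the ring carbon that holds C5-C3.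

One definition serves both members: right-hand side less left-hand side, taken between the separate, relaxed molecules of the two sides; lower means further towards the negative; at 1.0 kcal/mol or less apart, two reaction energies are too close to call; the four numbers rest on the structures optimised at B3LYP-D3(BJ)/def2-SVP, on which the harmonic frequencies are computed at the same level; the four reaction energies are computed at B3LYP-D3(BJ)/def2-SVP for the gas phase; the conditions behind a free energy are an ideal gas at 1 atm for each molecule, and 298.15 K; where two molecules become one, the free motion of two is traded for vibration in one, and the entropy so lost puts the reaction energy in free energy above the electronic one.

Taken in electronic energy, the reaction energy is -45.2 kcal/mol in the methoxycarbonyl member's case and -56.8 kcal/mol in the tert-butyl member's: a difference of 11.6 kcal/mol, and the tert-butyl member lies lower.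

For the reaction energy in free energy the calculation returns -29.0 kcal/mol for the methoxycarbonyl member and -39.0 kcal/mol for the tert-butyl member: the tert-butyl member is lower in reaction energy by 10.0 kcal/mol.

Subtracting the methoxycarbonyl member's reaction energy from the tert-butyl member's gives the energy of a formal exchange: the tert-butyl member's reaction forwards, the methoxycarbonyl member's backwards.

Between electronic energy and free energy the shifts in reaction energy are +16.2 kcal/mol for the methoxycarbonyl member, +17.8 kcal/mol for the tert-butyl member; the difference was -11.6 kcal/mol and becomes -10.0 kcal/mol: a change of 1.6 kcal/mol.

For this class the count runs over 566 pairs, which draw on 491 reactions: the median sizes are 17.7 kcal/mol for the shift of a reaction energy and 0.6 kcal/mol for the change of a difference; in eight pairs out of ten the change stays at 1.3 kcal/mol or less; of 448 pairs with a lower member in electronic energy, that member is still the lower in free energy in 392, the other one in none, and the call is too close in 56; the pairs counted for the class include this pair.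

In the case of one more pair from this class, no correction is applied: the difference in electronic energy is taken over in free energy, and eight times out of ten that misses by 1.3 kcal/mol or less; in 392 of the 448 ranked pairs the lower member stays the same; one reaction energy alone shifts by 17.7 kcal/mol in the median, at least double the 0.6 kcal/mol of a difference; agreement between the two settings is counted; the accuracy of the harmonic treatment is a separate matter.

For this pair the rule is off by 1.6 kcal/mol, a miss outside the 1.3 kcal/mol that covers eight pairs in ten; in electronic energy as in free energy, the lower reaction energy belongs to the tert-butyl member.

How often such an estimate holds was counted on some computed cases of the class; for further cases it may hold less often.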